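The forecaster's first thought on seeing `[H]/N=[C:8](\[CH3:3])[N:9]=[C:5]=[CH:1]C` was that a hydrogen would be handed around a ring of six reacting atoms. The drawn structures say this much. In the reactant H3 sits on the methyl carbon C3, C3 is bonded to C8, C8 to N9, N9 to C5 and C5 to C1. In the products, `[CH2:3]=[C:8]=N` and `C[CH2:1][C:5]#[N:9]`, the former H3 is on C1 and the two fragments are separate molecules. C1-H3 forms, C3-H3 breaks, C8-N9 breaks. C3-C8 rises to a double bond, and C1-C5 drops to a single bond. Labelled reaction, for my own later reference: `[H]/N=[C:8](/[N:9]=[C:5]=[CH:1]C)[CH3:3]>>N=[C:8]=[CH2:3].C[CH2:1][C:5]#[N:9]`.

Now the reasoning toward the guesses. The forecaster thought the methyl hydrogen on C3 was only weakly activated, and it reasoned that moving it would demand considerable reorganisation. It reasoned further that a bond to nitrogen would have to be given up as well. The forecaster argued that conjugation in the forming fragment should take something off the barrier (a mistaken premise: neither product has conjugated π bonds, those at C8 being cumulated), and that the methyl group on the accepting carbon C1 should help too. For the geometry, the forecaster pictured H3 sitting roughly equally between C3 and C1, with C1-H3 expected to be stretched beyond a normal bond. C8-N9 was expected to be clearly elongated but not severed. The forecaster assumed that bond making and bond breaking would advance evenly, so that the transition state should be central.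

The energies are electronic energies at B3LYP-D3/TZVP in the gas phase, each side as the set optimised it, each molecule on its own: the energies and the saddle point come from the RGD1 data set, which assigned the saddle point to this reaction with a trained classifier and reports no path followed from it at a DFT level. Ours are the bond orders (Wiberg, IAO basis) and the IAO charges, at B3LYP-D3(BJ)/def2-SVP on the set's geometries.

Geometry at the saddle point comes before any energy. For the new bond to hydrogen the optimised structure has C1-H3 at 1.62 Å at the transition state. The forecast of 1.42 Å for C1-H3 was 0.20 Å too short. On the other side of the hydrogen, C3-H3 at the transition state, 1.26 Å, is shorter than C1-H3, 1.62 Å. The bond orders that belong to these two contacts are C1-H3 with a bond order of 0.28 at the transition state and C3-H3 with a bond order of 0.62. By both measures, H3 stays closer to C3 than in the forecaster's picture of roughly equal sharing.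

Next the bond between the two fragments. The calculation finds C8-N9 at 2.41 Å. On that distance, the forecast of 1.90 Å for C8-N9 was 0.51 Å too short. Its bond order is worth noting beside the hydrogen's: the bond order of C8-N9 at the transition state, 0.20, is smaller than that of C3-H3, 0.62.

The bonds that only change their order are also in the six-membered ring. At the saddle point they appear as C3-C8 with a bond order of 1.31 at the transition state, N9-C5 with a bond order of 2.57 and C1-C5 with a bond order of 1.32.

How high is the barrier? The climb comes out as a barrier of 52.6 kcal/mol above the reactant. For this energy, the blind forecast of 38.0 kcal/mol for the barrier was 14.6 kcal/mol too low. The two sides differ by a reaction energy of 5.1 kcal/mol. The way back has a reverse barrier of 47.4 kcal/mol above the separate products.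

How far has each bond come at the saddle point? For the two bonds to hydrogen: C1-H3 has made 30% of its change in bond order at the transition state, and C3-H3 has made 35% of its change in bond order. For the third bond, C8-N9 has made 81% of its change in bond order. Set against each hydrogen contact: at the transition state, C8-N9 is further along than C1-H3, and C8-N9 is further along than C3-H3 at the transition state. Bond making and bond breaking have thus advanced less evenly than the forecaster assumed. Averaged, the three forming and breaking bonds have made 49% of their change in bond order on average at the transition state. As to the look of the saddle point, the blind forecast that the transition state would be central holds: the transition state is central.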